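`Brc1ccc([C:1]2=[CH:6][CH:4]=[CH:7]C[CH2:3]2)cc1`

Student: If a paper quotes a barrier for this hydrogen shift, how much does the number depend on the level that was used?

Tutor: Begin with the bonds. H3-C3 breaks and H3-C7 forms, so one hydrogen leaves one saturated ring carbon and arrives at the end of the diene. The whole step is `Brc1ccc([C:1]2=[CH:6][CH:4]=[CH:7]C[CH2:3]2)cc1>>Brc1ccc([C:1]2=[CH:3]C[CH2:7][CH:4]=[CH:6]2)cc1`. In the reactant `Brc1ccc([C:1]2=[CH:6][CH:4]=[CH:7]C[CH2:3]2)cc1` the six-membered ring holds two double bonds, C1-C6 and C4-C7, with the single bond C6-C4 between them. C1 carries the bromophenyl group, and C3, the carbon that gives up H3, is joined to C1. In the product `Brc1ccc([C:1]2=[CH:3]C[CH2:7][CH:4]=[CH:6]2)cc1` the hydrogen stands on C7. The double bonds have moved along: C3-C1 rises to a double bond, C6-C4 rises to a double bond, C1-C6 drops to a single bond, and C4-C7 drops to a single bond. The bromophenyl group is still on C1, and C1 is still part of the diene. Both sides are aryl-substituted cyclohexadienes, and they differ in where the two saturated ring carbons lie relative to C1.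

Two things are open from the drawing. How high is the saddle point through which H3 passes from C3 to C7? And what does each level make of that height?

A convention comes before any energy: unless something else is named, an energy here is an electronic energy at B3LYP-D3(BJ)/def2-SVP in the gas phase, and a barrier is counted from the reactant at its lowest located minimum. The saddle point and the two minima were optimised at this level, and every other level named below is a single point on those structures.

For the climb itself, the optimisation yields a barrier of 44.6 kcal/mol in electronic energy above the reactant at its lowest located minimum at B3LYP-D3(BJ)/def2-SVP in the gas phase. The two sides of the step are separated by a 1.6 kcal/mol reaction energy in electronic energy between the separate, relaxed molecules of the two sides at B3LYP-D3(BJ)/def2-SVP in the gas phase.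

Now the other levels, by name. With the same basis set as the geometry's own level, the single points give a barrier of 45.7 kcal/mol in electronic energy above the reactant at its lowest located minimum at ωB97X-D/def2-SVP//B3LYP-D3(BJ)/def2-SVP in the gas phase. Set against the starting level, in electronic energy in the gas phase, the change from B3LYP-D3(BJ)/def2-SVP to ωB97X-D/def2-SVP//B3LYP-D3(BJ)/def2-SVP raises the barrier, counted from the reactant at its lowest located minimum, by 1.1 kcal/mol. The reaction energy there is a 1.0 kcal/mol reaction energy in electronic energy between the separate, relaxed molecules of the two sides at ωB97X-D/def2-SVP//B3LYP-D3(BJ)/def2-SVP in the gas phase.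

Next, the triple-zeta basis set, where the calculation finds a barrier of 46.0 kcal/mol in electronic energy above the reactant at its lowest located minimum at ωB97X-D/def2-TZVP//B3LYP-D3(BJ)/def2-SVP in the gas phase. As for the shift, in electronic energy in the gas phase, the change from B3LYP-D3(BJ)/def2-SVP to ωB97X-D/def2-TZVP//B3LYP-D3(BJ)/def2-SVP raises the barrier, counted from the reactant at its lowest located minimum, by 1.4 kcal/mol. Between reactant and product lies a 0.9 kcal/mol reaction energy in electronic energy between the separate, relaxed molecules of the two sides at ωB97X-D/def2-TZVP//B3LYP-D3(BJ)/def2-SVP in the gas phase.

One level remains, and its result is a barrier of 45.2 kcal/mol in electronic energy above the reactant at its lowest located minimum at ωB97M-V/def2-TZVP//B3LYP-D3(BJ)/def2-SVP in the gas phase. Alongside it comes a 0.7 kcal/mol reaction energy in electronic energy between the separate, relaxed molecules of the two sides at ωB97M-V/def2-TZVP//B3LYP-D3(BJ)/def2-SVP in the gas phase. Measured from the geometry's own level, in electronic energy in the gas phase, the change from B3LYP-D3(BJ)/def2-SVP to ωB97M-V/def2-TZVP//B3LYP-D3(BJ)/def2-SVP moves the barrier, counted from the reactant at its lowest located minimum, by 0.6 kcal/mol, which counts as about the same.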